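`[CH2:9]=[S+:3][O-:6].C[C:4](C)=[CH:7]c1ccncc1>>C[C:4]1(C)[CH2:9][S:3][O:6][C@@H:7]1c1ccncc1`

`[CH2:9]=[S+:3][O-:6].C[C:4](C)=[CH:7]C=O>>C[C:4]1(C)[CH2:9][S:3][O:6][C@@H:7]1C=O`

The pair shown is made of two reactions of a single class: from left to right as drawn, a 1,3-dipolar cycloaddition of a sulfine (a thiocarbonyl oxide) to an alkene each time.

Notes to self on this pair. Same in both members: the sulfine on the left-hand side, with C9 double-bonded to S3 and O6 attached to S3, and an alkene partner with two methyl groups on C4, a double bond C4-C7 and one hydrogen on C7. In the 4-pyridyl member, the left-hand side is that sulfine plus the alkene with a 4-pyridyl group on C7. In the formyl member, it is the sulfine plus the alkene with a formyl group on C7. Each right-hand side is a single molecule, a five-membered ring running C4, C9, S3, O6, C7. The right-hand side has two new bonds in both members: C9-C4 forms and O6-C7 forms. No link between two atoms is drawn as broken, but two double bonds are gone: C9-S3 drops to a single bond and C4-C7 drops to a single bond. The formal plus on S3 and the formal minus on O6 are gone as well. The one changed group is the substituent on C7: 4-pyridyl in the 4-pyridyl member, formyl in the formyl member. It sits directly on an atom whose bonds change: on the alkene carbon C7 on the left-hand side, and on the ring carbon C7, bonded to O6 and C4, on the right-hand side.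

Two reaction energies within 1.0 kcal/mol of each other are too close to call; otherwise the more negative one is named as the lower; both reaction energies are defined alike: the difference between the separate, relaxed molecules of the two sides, with the left-hand side subtracted; the reaction energies compared are electronic ones, from the single level B3LYP-D3(BJ)/def2-SVP; the four numbers rest on the structures optimised in the gas phase.

In the gas phase the 4-pyridyl member shows a reaction energy of -43.5 kcal/mol, the formyl member one of -38.2 kcal/mol: the 4-pyridyl member is lower in reaction energy by 5.3 kcal/mol.

The reaction energies in a conductor-like polarizable continuum model of acetonitrile are -40.4 kcal/mol (the 4-pyridyl member) and -34.4 kcal/mol (the formyl member); the difference comes to 6.0 kcal/mol, and the lower value belongs to the 4-pyridyl member.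

On paper, the formyl member's reaction forwards and the 4-pyridyl member's backwards add up to an exchange, whose energy is the formyl member's reaction energy less the 4-pyridyl member's.

As the medium changes, the 4-pyridyl member's reaction energy shifts by +3.1 kcal/mol, the formyl member's by +3.8 kcal/mol: the difference goes from +5.3 kcal/mol to +6.0 kcal/mol, a change of 0.7 kcal/mol.

Within the class (480 counted pairs from 376 reactions), this change of medium shifts a reaction energy by 3.4 kcal/mol and the difference within a pair by 0.6 kcal/mol, median sizes; in eight pairs out of ten the difference changes by at most 1.1 kcal/mol; a lower member can be named in the gas phase in 374 pairs: in the conductor-like model of acetonitrile the same member is lower in 338, the other in none, and the call is too close in 36; this pair was itself counted.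

On a further pair from this class, estimate the difference in the conductor-like model of acetonitrile by the one in the gas phase; eight times out of ten the two lie within 1.1 kcal/mol; in 338 of the 374 ranked pairs the lower member stays the same; the 0.6 kcal/mol of a difference compares with 3.4 kcal/mol for a reaction energy on its own: at least double; the 1.1 kcal/mol reflects how the differences scatter, not how accurate the continuum model is.

Held against that rule, this pair's difference changes by 0.7 kcal/mol, within the rule's 1.1 kcal/mol; the 4-pyridyl member stays the lower member, in the gas phase and in the conductor-like model of acetonitrile.

How often such an estimate holds was counted on some computed cases of the class; for further cases it may hold less often.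

The def2-SVP basis is too small for the bonds of oxidised sulfur. On the same geometries the more reliable ωB97M-V/def2-TZVP gives gas-phase reaction energies of -35.6 kcal/mol for the 4-pyridyl member and -31.2 kcal/mol for the formyl member.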